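`CN(C)C1(C)C[CH:7]1[OH:5]`

C7 is a ring carbon that bears a hydroxyl group, O5 with its hydrogen H5, and a hydrogen, H7; one ring neighbour of C7 is a methylene carbon, and the other is a carbon that bears a methyl group and a dimethylamino group: `CN(C)C1(C)C[CH:7]1[OH:5]>>CN(C)C1(C)C[C:7]1=[O:5].[H][H]`. Sorted by what happens to the bonds, this step stands with steps that start from one molecule, from two public data sets, recomputed alike, in which likewise a hydrogen-hydrogen bond forms, a carbon-hydrogen bond breaks, a hydrogen-oxygen bond breaks and a carbon-oxygen single bond becomes a double bond. The class takes in which changing bonds share an atom and leaves out all else in a structure; in size the members go up to 9 non-hydrogen atoms. The reactant is a cyclopropanol that also holds a tertiary amine, and it carries no formal charge. C7 and O5 are directly bonded, and each carries one of the two hydrogens that leave. The nitrogen is bonded to no reacting atom; a single ring carbon lies between it and C7. The C7-H7 bond breaks, the O5-H5 bond breaks, and the new H5-H7 bond gives dihydrogen as the second product. C7-O5 rises to a double bond. At the saddle point C7, O5, H5 and H7 form a ring of four atoms. The organic product is a cyclopropanone: C7 now bears O5 as a carbonyl oxygen and no hydrogen. Both barriers are electronic energies in the gas phase, counted from the minimum at the reactant end of the path, on geometries from B3LYP-D3(BJ)/def2-SVP. 97.5 kcal/mol at M06-2X/def2-TZVP, 95.6 kcal/mol at ωB97M-V/def2-TZVP: this step's barrier moves by -1.9 kcal/mol between the two. Among the 106 steps of its class computed alike the median move is -1.8 kcal/mol; between -2.7 kcal/mol and -1.4 kcal/mol lie eight of ten: this step lies inside that span. The barrier at M06-2X/def2-TZVP with the class's median added came within 0.9 kcal/mol of the barrier at ωB97M-V/def2-TZVP in eight of ten or more of these steps: allow for as much on a next step of the class. If nothing is added, this step's barrier at M06-2X/def2-TZVP is 1.9 kcal/mol off the one at ωB97M-V/def2-TZVP; once the median is added the distance is 0.1 kcal/mol (the sum: 95.7 kcal/mol): within the allowance. This step is itself among the 106 steps counted.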